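Two bonds have to change in `CCC[C:6]#[C:5][CH2:8][N+:9](C)(C)[O-:3]>>CCC[C:6](=[C:5]=[CH2:8])[O:3][N:9](C)C`: C6-O3 forms and C8-N9 breaks. At the start, O3 sits on N9, with the negative formal charge on O3 and the positive one on N9, which also bears two methyl groups. C8 is a methylene group between N9 and the alkyne carbon C5, and C6, the other alkyne carbon, bears the propyl chain. In the product, O3 is bonded to both C6 and N9, and neither atom carries a formal charge. C6-C5 is drawn triple on the left and double on the right; C5-C8 is drawn single on the left and double on the right. The nitrogen, the oxygen and both methyl groups have thus moved from one end of the three-carbon unit to the other.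

The step drawn here, read from left to right, is a [2,3] shift of propargylamine N-oxides to O-allenyl hydroxylamines.

The drawing leaves several things open. How high is the saddle point between these two structures? From which zero is that height counted? How much does the number move when the level changes on the same geometries? And where does the step end in energy?

A height needs a convention. Energies are given in electronic energy at ωB97M-V/def2-TZVP//B3LYP-D3(BJ)/def2-SVP in the gas phase and a barrier is counted from the reactant at its lowest located minimum, unless something else is named. For this step, the calculation finds a barrier of 23.0 kcal/mol at ωB97M-V/def2-TZVP//B3LYP-D3(BJ)/def2-SVP in the gas phase, in electronic energy, above the reactant at its lowest located minimum.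

Which other starting point does the path itself offer? Followed down from the saddle point, the path ends on the reactant side in a minimum of its own. The same saddle point then has a barrier of 19.7 kcal/mol at ωB97M-V/def2-TZVP//B3LYP-D3(BJ)/def2-SVP in the gas phase, in electronic energy, above the minimum at the reactant end of the path. Each of these two numbers is correct once its zero is named.

The level comes next. The geometries stay as they are, and only the energy evaluated on them changes. On the geometries optimised at B3LYP-D3(BJ)/def2-SVP, the saddle point's and those of the minima on both sides, the barrier in electronic energy above the reactant at its lowest located minimum in the gas phase comes to 13.4 kcal/mol at B3LYP-D3(BJ)/def2-SVP, 25.9 kcal/mol at M06-2X/def2-TZVP, 23.0 kcal/mol at ωB97X-D/6-311+G(d,p) and 23.0 kcal/mol at ωB97M-V/def2-TZVP.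

How far do the other levels move from the level of the geometries themselves? The shift can be stated for two of them, one at a time.

Set against B3LYP-D3(BJ)/def2-SVP, M06-2X/def2-TZVP//B3LYP-D3(BJ)/def2-SVP raises the barrier, counted from the reactant at its lowest located minimum, by 12.5 kcal/mol; both barriers are in electronic energy in the gas phase.

Set against B3LYP-D3(BJ)/def2-SVP, ωB97X-D/6-311+G(d,p)//B3LYP-D3(BJ)/def2-SVP raises the barrier, counted from the reactant at its lowest located minimum, by 9.6 kcal/mol; both barriers are in electronic energy in the gas phase.

Where does the step lead? The step has a -16.0 kcal/mol reaction energy at ωB97M-V/def2-TZVP//B3LYP-D3(BJ)/def2-SVP in the gas phase, in electronic energy, between the minima at the two ends of the path. The path shows a -22.6 kcal/mol reaction energy at B3LYP-D3(BJ)/def2-SVP in the gas phase, in electronic energy, between the minima at the two ends of the path.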